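`C[Si](C)(C)O[CH:2]=[CH2:9].C[C:7](=[O:6])[O:10][OH:1]>>C[Si](C)(C)O[C@H:2]1[CH2:9][O:1]1.C[C:7]([OH:6])=[O:10]`

`CC(C)(C)[CH:2]=[CH2:9].C[C:7](=[O:6])[O:10][OH:1]>>CC(C)(C)[C@@H:2]1[CH2:9][O:1]1.C[C:7]([OH:6])=[O:10]`

The two reactions drawn here belong to one class: read from left to right, each is an epoxidation of an alkene by a peracid (the Prilezhaev reaction).

Same in both members: the oxidant is peracetic acid. C7 carries a methyl, a double bond to O6 and a single bond to O10; O10 is bonded to O1, and O1 carries H1. Also the same: the double bond between C2 and C9, with C9 a bare methylene end.

The bond changes are common to both as well. C9-O1 forms, C2-O1 forms and H1-O6 forms, while O1-H1 breaks and O1-O10 breaks. C9-C2 drops to a single bond, C7-O6 drops to a single bond, and O10-C7 rises to a double bond.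

One thing differs: the group on C2. In the trimethylsiloxy member an oxygen is attached to C2, and that oxygen carries a silicon with three methyls. In the tert-butyl member a quaternary carbon with three methyls is attached to C2. Either way the group stands directly on a reacting atom. That atom is C2, one end of the new bond to O1.

Products: an epoxide bearing the group on C2, plus acetic acid, with the former H1 on O6. The epoxide of each member has a three-membered ring of two carbons and one oxygen.

The two barriers have one kind of zero: the separated molecules; one set of geometries, from the gas phase, serves both media; the barriers are told in electronic energy, all of them at B3LYP-D3(BJ)/def2-SVP; at 1.0 kcal/mol or less a gap counts as too close to call.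

In the gas phase the calculation gives 6.2 kcal/mol for the trimethylsiloxy member and 10.8 kcal/mol for the tert-butyl member, a gap of 4.6 kcal/mol with the trimethylsiloxy member as the lower.

The trimethylsiloxy member's barrier stands at 6.4 kcal/mol and the tert-butyl member's at 10.1 kcal/mol in a conductor-like polarizable continuum model of toluene: the two lie 3.7 kcal/mol apart, and the trimethylsiloxy member has the lower barrier.

Going from the gas phase to the conductor-like model of toluene, the barrier of the trimethylsiloxy member moves by +0.2 kcal/mol, that of the tert-butyl member by -0.7 kcal/mol; taken as the tert-butyl member's barrier less the trimethylsiloxy member's, the gap is +4.6 kcal/mol in the gas phase and +3.7 kcal/mol in the conductor-like model of toluene, a move of 0.9 kcal/mol.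

Among 549 counted pairs that 402 reactions of the class form, by size, the median move is 0.8 kcal/mol for a barrier and 0.3 kcal/mol for a gap, and eight gaps of ten move by 0.7 kcal/mol or less; of the 388 pairs whose gap is called in the gas phase, the order is kept in the conductor-like model of toluene by 357, turned round by none and too close to call for 31; this pair is one of those counted.

For a further pair of this class, what the gap is in the gas phase serves as the estimate in the conductor-like model of toluene, and 0.7 kcal/mol is what eight of ten keep within; the barriers themselves move at least twice as far: 0.8 kcal/mol in the median against 0.3 kcal/mol; these numbers leave aside how near the continuum model comes to the truth.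

Here the gap moves by 0.9 kcal/mol and so lies beyond the 0.7 kcal/mol that eight of ten keep; the trimethylsiloxy member has the lower barrier in the gas phase and in the conductor-like model of toluene alike: the order holds.

How often such an estimate holds was counted on some computed cases of the class; for further cases it may hold less often.

With the geometries unchanged, a better level, ωB97M-V/def2-TZVP, gives gas-phase barriers of 19.6 kcal/mol for the trimethylsiloxy member and 22.8 kcal/mol for the tert-butyl member.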